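`O=[N+]([O-])c1ccc([C:1]#[N+:6][CH2-:7])cc1.N#CC[C:5]#[CH:3]>>N#CC[C:5]1=[CH:3][C:1](c2ccc([N+](=O)[O-])cc2)=[N:6][CH2:7]1`

`O=[N+]([O-])c1ccc([C:1]#[N+:6][CH2-:7])cc1.c1coc([C:5]#[CH:3])c1>>O=[N+]([O-])c1ccc([C:1]2=[N:6][CH2:7][C:5](c3ccco3)=[CH:3]2)cc1`

Read from left to right, both reactions drawn here are of one class: each is a 1,3-dipolar cycloaddition of a nitrile ylide to an alkyne.

The two reactions differ in a single group, the one on C5 of the alkyne: a cyanomethyl group in the cyanomethyl member, a 2-furyl group in the 2-furyl member. In the cyanomethyl member this group is a methylene carbon bearing a cyano group; in the 2-furyl member it is a furan ring joined to C5 through the ring carbon next to its oxygen. The nitrile ylide is the same molecule in both members: C1 carries a phenyl ring with a nitro group para to it, N6 bears the formal positive charge, and C7, a methylene end, bears the formal negative charge. Each alkyne is terminal, with its hydrogen on C3. Two bonds form in both reactions, C1-C3 and C7-C5, and none is drawn as breaking. C3-C5, a triple bond in the alkyne, is drawn as a double bond in the product, and C1-N6, drawn triple in the ylide, is drawn double there. The varied group stands directly on C5, an atom that gains a bond, and its own atoms are in neither new bond. Each product holds a five-membered ring with one nitrogen. Around it lie C1, N6, C7, C5 and C3, with C7 as the ring methylene between N6 and C5; the nitrophenyl ring remains on C1 and the varied group on C5.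

The kind of energy and the level stay the same throughout: electronic energy, at B3LYP-D3(BJ)/def2-SVP; gaps of 1.0 kcal/mol or less are left uncalled; one set of geometries, from the gas phase, serves both media; the two barriers have the same kind of zero: the separated molecules.

In the gas phase the barrier is 3.6 kcal/mol for the cyanomethyl member and 2.5 kcal/mol for the 2-furyl member: the two lie 1.1 kcal/mol apart, and the 2-furyl member has the lower barrier.

In a conductor-like polarizable continuum model of toluene one finds a barrier of 4.9 kcal/mol for the cyanomethyl member and of 3.6 kcal/mol for the 2-furyl member: the two lie 1.3 kcal/mol apart, and the 2-furyl member has the lower barrier.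

From the gas phase to the conductor-like model of toluene the cyanomethyl member's barrier moves by +1.3 kcal/mol and the 2-furyl member's by +1.1 kcal/mol; the 2-furyl member's barrier less the cyanomethyl member's makes a gap of -1.1 kcal/mol before the change and of -1.3 kcal/mol after, a move of 0.2 kcal/mol.

Over 260 counted pairs, made of 262 reactions of this class, 1.0 kcal/mol is the median size of a barrier's move and 0.2 kcal/mol that of a gap's; eight of ten gaps move by 0.4 kcal/mol or less; where the gap is called in the gas phase, in 177 pairs, the order holds in the conductor-like model of toluene in 168, turns in none and is too close to call in 9; this pair is among those counted.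

Where a further pair of the class comes in, the estimate of the gap in the conductor-like model of toluene is the gap in the gas phase, to within 0.4 kcal/mol in eight cases of ten; against a gap's 0.2 kcal/mol, a barrier's own median move is 1.0 kcal/mol: twice as much or more; these numbers are on the change of medium alone, not on how true the continuum model is.

This pair's own move of the gap, 0.2 kcal/mol, lies within the 0.4 kcal/mol that covers eight cases of ten; the order of the two holds, with the 2-furyl member the lower in the gas phase as in the conductor-like model of toluene.

How often such an estimate holds was counted on some computed cases of the class; for further cases it may hold less often.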